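What do the drawn structures say before any energy is asked for? The reactant `O[c:5]1[cH:9][nH][o:7][c:1]1=[O:6]` is a ring of five atoms. C5 carries a hydroxyl group and sits between C9 and C1. C9 bears one hydrogen and is joined to the ring nitrogen, which holds a hydrogen of its own and is bonded to O7. O7 in turn is bonded to C1, and C1 carries the carbonyl oxygen O6 outside the ring.

The product is `O[C:5]([C@H:9]1N[O:7]1)=[C:1]=[O:6]`. Which bonds have to change to get there? C1-O7 breaks, and C9-O7 forms. O7 stays on the nitrogen, so a ring of three atoms closes from C9, the nitrogen and O7. C1 is left with two neighbours, C5 and O6, with a double bond drawn to each. At the saddle point the reacting atoms C9, C5, C1 and O7 form a ring of four atoms.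

How high is such a saddle point, and from where is the height counted? The convention comes before any answer: barriers are counted from the minimum at the reactant end of the path; unless something else is named they are given in electronic energy, in the gas phase, at B3LYP-D3(BJ)/def2-SVP.

On those terms the calculation gives a barrier of 88.5 kcal/mol in electronic energy above the minimum at the reactant end of the path at B3LYP-D3(BJ)/def2-SVP in the gas phase. Where does the path end? The calculation gives a reaction energy of 59.7 kcal/mol in electronic energy between the minima at the two ends of the path at B3LYP-D3(BJ)/def2-SVP in the gas phase.

A sceptic now asks how far that barrier depends on the level named with it. The saddle point and both minima keep the structures found in that optimisation, and each further level is a single point on them. What does the dispersion term contribute? Here at B3LYP-D3(BJ)/def2-SVP, in electronic energy, the D3(BJ) dispersion term moves the barrier, counted from the minimum at the reactant end of the path, by 0.4 kcal/mol, which counts as about the same.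

What happens with another level? As for the next one, in electronic energy in the gas phase, the change from B3LYP-D3(BJ)/def2-SVP to M06-2X/def2-TZVP//B3LYP-D3(BJ)/def2-SVP raises the barrier, counted from the minimum at the reactant end of the path, by 2.7 kcal/mol. The end of the path then comes out with a reaction energy of 54.0 kcal/mol in electronic energy between the minima at the two ends of the path at M06-2X/def2-TZVP//B3LYP-D3(BJ)/def2-SVP in the gas phase.

And the last level? There, in electronic energy in the gas phase, the change from B3LYP-D3(BJ)/def2-SVP to ωB97M-V/def2-TZVP//B3LYP-D3(BJ)/def2-SVP lowers the barrier, counted from the minimum at the reactant end of the path, by 1.2 kcal/mol. For the end of the path the calculation gives a reaction energy of 55.0 kcal/mol in electronic energy between the minima at the two ends of the path at ωB97M-V/def2-TZVP//B3LYP-D3(BJ)/def2-SVP in the gas phase.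

What do the four barriers look like side by side? According to the calculation, the barrier in electronic energy above the minimum at the reactant end of the path in the gas phase, always with the saddle point and the minima on both sides as optimised at B3LYP-D3(BJ)/def2-SVP, comes to 88.5 kcal/mol at B3LYP-D3(BJ)/def2-SVP, 88.1 kcal/mol at B3LYP/def2-SVP, 91.3 kcal/mol at M06-2X/def2-TZVP and 87.3 kcal/mol at ωB97M-V/def2-TZVP.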